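`C1C[C:2](=[CH2:3])[C:4]1=[CH2:7].CCOC[CH:1]=[O:6]`

As drawn, both reactions start from one diene, `[CH2:7]=[C:4]1CC[C:2]1=[CH2:3]`, a four-membered ring that carries two exocyclic methylene ends, C3 and C7. The partner in each case is an aldehyde, and the chain on its carbonyl carbon C1 is the one thing that differs. In the ethoxy member, `CCOC[CH:1]=[O:6]`, an ether oxygen stands one carbon away from C1; in the methoxymethyl member, `COCCC=O`, it stands two carbons away. For the ethoxy member the reaction reads `C1C[C:2](=[CH2:3])[C:4]1=[CH2:7].CCOC[CH:1]=[O:6]>>CCOC[C@@H:1]1[CH2:7][C:4]2=[C:2](CC2)[CH2:3][O:6]1`. C7-C1 forms and C3-O6 forms, C1-O6, C2-C3 and C4-C7 drop to single bonds, C4-C2 rises to a double bond, and a six-membered ring closes. The varied chain thus stands on C1, an atom that gains a bond.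

The forecaster reasoned that an oxygen one carbon from C1 would withdraw electron density from the carbonyl and make the aldehyde a better partner for the diene. With the oxygen two carbons off, the pull would be weaker and the aldehyde should behave more like a plain alkyl aldehyde. The forecaster expected the ethoxy member to have the lower barrier, and it also guessed a size for the gap.

Unless the sentence names something else, read every energy as electronic energy at ωB97M-V/def2-TZVP on geometries from B3LYP-D3(BJ)/def2-SVP in the gas phase and every barrier as measured from the separated molecules. As to the order of the two members, the blind forecast that the ethoxy member would have the lower barrier holds: the barrier in electronic energy above the separated molecules at ωB97M-V/def2-TZVP//B3LYP-D3(BJ)/def2-SVP in the gas phase for the methoxymethyl member, 28.3 kcal/mol, is higher than that for the ethoxy member, 25.5 kcal/mol. The blind forecast of 1.5 kcal/mol for the gap by which the ethoxy member would lie below the other, both barriers taken in electronic energy above the separated molecules at ωB97M-V/def2-TZVP//B3LYP-D3(BJ)/def2-SVP in the gas phase, came out 1.3 kcal/mol too small, which counts as a hit. In the calculation, the barrier in electronic energy above the separated molecules at ωB97M-V/def2-TZVP//B3LYP-D3(BJ)/def2-SVP in the gas phase of the ethoxy member lies 2.8 kcal/mol below that of the methoxymethyl member.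

Both transition states hold the reacting atoms in a ring of six atoms, and both are exo. The bonds to ask about are C7-C1, at the atom that carries the chain, then C3-O6, and with them the charges on C7, C3, C1 and O6. By bond order is meant the Wiberg bond order in the IAO basis, by charge the IAO charge, at B3LYP-D3(BJ)/def2-SVP. The two members are about the same in the C7-C1 distance, the C3-O6 distance, the charge on C7, the charge on C3, the charge on C1 and the charge on O6, all at the transition state. The transition state is central in both members.

The step ends in the fused product, `CCOC[C@@H]1CC2=C(CC2)CO1` for the ethoxy member and `COCC[C@H]1CC2=C(CC2)CO1` for the methoxymethyl member. The reaction energy in electronic energy between the separate, relaxed molecules of the two sides at ωB97M-V/def2-TZVP//B3LYP-D3(BJ)/def2-SVP in the gas phase for the ethoxy member, -24.3 kcal/mol, is lower than that for the methoxymethyl member, -22.1 kcal/mol. One further comparison concerns the barriers of the two members: the barrier in electronic energy above the separated molecules at B3LYP-D3(BJ)/def2-SVP in the gas phase for the methoxymethyl member, 23.1 kcal/mol, is higher than that for the ethoxy member, 19.6 kcal/mol.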